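Question: for the step `OC=[C:8]=[CH:7][NH2:3]>>O/C=[CH:8]/[C-:7]=[NH2+:3]`, in which H7 changes carbon, how high is the barrier, how long are the two bonds to H7 at the saddle point, and where does the saddle point stand between the two sides?

The forecaster thought at once of a shift of a hydrogen atom between two neighbouring carbons of a cumulated system. The forecaster pictured the product carbon C7 as carbene-like, and it reasoned that the nitrogen lone pair would feed into the empty orbital there. The forecaster held that a closed-shell cumulene should lie below such an electron-deficient species. The forecaster concluded that the saddle point would be late, since it expected the step to cost energy. It reasoned that the breaking bond would be well stretched, and it reasoned that the forming bond would already be the shorter of the two. For the barrier, the forecaster argued that the rigid cumulene should offer no helpful preorganisation. It thought that the hydrogen would have to sit in an awkward bridging position, so it guessed a large barrier. The forecaster assumed that the amino group would keep the barrier from being greater still.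

What the drawn structures show is plain. In the reactant `OC=[C:8]=[CH:7][NH2:3]` the atom H7 sits on C7, which also carries the amino nitrogen N3. In the product `O/C=[CH:8]/[C-:7]=[NH2+:3]` it sits on C8. Between the two pictures C7-H7 breaks and C8-H7 forms. The reacting atoms C7, C8 and H7 make a ring of three atoms at the transition state.

Geometry comes next. The calculation gives lengths of 1.33 Å for C8-H7 and 1.32 Å for C7-H7 at the transition state. Set side by side, C8-H7 at the transition state, 1.33 Å, and C7-H7, 1.32 Å, are about the same.

A word on the electronic measures: the charges are IAO charges and the bond orders are of Wiberg's kind, in the IAO basis, at B3LYP-D3(BJ)/def2-SVP on the data set's geometries. On how far each bond to H7 has come: C8-H7 stands at 47% of its change in bond order at the transition state, and C7-H7 stands at 53% of its change in bond order. For the pair, on average the two forming and breaking bonds stand at 50% of their change in bond order. The two skeletal bonds next to the bridge appear in the calculation as N3-C7 with a bond order of 1.33 and C7-C8 with a bond order of 1.53. The bridging hydrogen carries a charge of 0.22 e on H7, and the two carbons show a charge of -0.14 e on C7 and a charge of -0.19 e on C8.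

Now the energies, with their convention stated once: unless something else is named, an energy here is an electronic energy at B3LYP-D3/TZVP in the gas phase, and a barrier is counted from the reactant as the data set optimised it on its own. The energies are the RGD1 data set's own, at B3LYP-D3/TZVP; the set assigned the saddle point to this reaction with a trained classifier and reports no path followed from it at a DFT level; bond orders and charges are ours, at B3LYP-D3(BJ)/def2-SVP on the data set's geometries. For the forward direction the calculation gives a barrier of 55.6 kcal/mol in electronic energy at B3LYP-D3/TZVP in the gas phase (above the reactant as the data set optimised it on its own). Between the two sides it gives a reaction energy of 9.4 kcal/mol in electronic energy at B3LYP-D3/TZVP in the gas phase (between the molecules of the two sides, each as the data set optimised it on its own). For the way back it gives a reverse barrier of 46.2 kcal/mol in electronic energy at B3LYP-D3/TZVP in the gas phase (above the product as the data set optimised it on its own).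

The verdicts follow, item by item. On the height of the barrier: the blind forecast of 54.0 kcal/mol for the barrier in electronic energy at B3LYP-D3/TZVP in the gas phase (above the reactant as the data set optimised it on its own) came out 1.6 kcal/mol too low, which counts as a hit. On the forming bond: the blind forecast of 1.28 Å for C8-H7 at the transition state came out 0.05 Å too short, which counts as a hit. On the breaking bond: the forecast of 1.40 Å for C7-H7 came out 0.08 Å too long, which counts as a hit. On the place of the saddle point between the two sides: the blind forecast that the transition state would be late does not hold: the transition state is central.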